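In `COC(=O)[N-:3][N+:7](C)=[CH2:4].CS[C:8]#[C:1]C>>COC(=O)[N:3]1[N:7](C)[CH2:4][C:1](C)=[C:8]1SC`, C4-C1 and N3-C8 are the bonds that have to be made, and none is lost outright, but what else changes at the reacting atoms, and what barrier does the calculation give?

The step drawn here, read from left to right, is a 1,3-dipolar cycloaddition of an azomethine imine to an alkyne.

In `[CH2:4]=[N+:7](C)[N-:3]C(=O)OC`, N7 carries the formal positive charge and a methyl group, and it is double-bonded to the methylene carbon C4. Its other neighbour, N3, carries the formal negative charge and a methoxycarbonyl group. In `C[C:1]#[C:8]SC`, the triple bond runs between C8, which bears a methylthio group, and C1, which bears a methyl group. The new bonds join the two ends of the chain N3, N7, C4 to the two alkyne carbons. C4-N7 drops to a single bond, and C1-C8, triple in the alkyne, is drawn double in `COC(=O)[N:3]1[C:8](SC)=[C:1](C)[CH2:4][N:7]1C`. That product is a five-membered ring of N3, N7, C4, C1 and C8, and it carries no formal charges.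

Every structure stays as optimised in the gas phase; a solvent model changes the energy alone; a barrier is counted from the separated molecules; barriers are told in electronic energy, at B3LYP-D3(BJ)/def2-SVP. In a conductor-like polarizable continuum model of acetonitrile this step's barrier is 5.2 kcal/mol; in the SMD (solvation model based on density) continuum model of acetonitrile it is 4.7 kcal/mol: a change of -0.5 kcal/mol. Across the 207 steps counted in this class, the same change of model shifts the barrier by -0.7 kcal/mol in the median, and by -1.3 kcal/mol to -0.3 kcal/mol in eight of ten; this step is one of the counted; it lies within that span. With a further step of the class in view, the class's rule gives that step's barrier in the SMD model of acetonitrile as the one in the conductor-like model of acetonitrile less 0.7 kcal/mol; the margin that goes with the estimate is 0.6 kcal/mol (so far does the span reach from its median); the margin speaks of the shift alone and leaves open whether either model is right; the margin of this class is larger than half of its median shift (0.6 kcal/mol against 0.7 kcal/mol): in eight of ten counted steps the barrier shifts the same way, by -1.3 kcal/mol at one end and -0.3 kcal/mol at the other. Carried out on this step, the rule gives 5.2 kcal/mol less 0.7 kcal/mol, that is 4.5 kcal/mol; computed in the SMD model of acetonitrile, the barrier is 4.7 kcal/mol, a distance of 0.2 kcal/mol, inside the margin; with nothing taken off the gap would be 0.5 kcal/mol.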